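Start with what you can read off the drawing, `C[CH:6]=[C:4](O)O.C=[CH:1][O:2]C>>C=[CH:1][CH:6](C)[C:4](O)(O)[O:2]C`: on the left, C4 bears two hydroxyl groups and C6 bears a methyl group and one hydrogen, with a double bond joining the two atoms; on the right, O2 bears a methyl group and is joined to C1, the inner carbon of a vinyl group. The steps of one class all share one pattern of changing bonds between the same elements; in this step a carbon-carbon bond forms, a carbon-oxygen bond forms, a carbon-oxygen bond breaks and a carbon-carbon double bond becomes a single bond; the members are steps that start from two molecules, taken from a public data set and computed anew. In the steps of one class the same bonds change and the same ones share an atom; the members have at most 10 non-hydrogen atoms.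

What are the two molecules? The left one is an open-chain alkene with both hydroxyl groups on the same carbon, and the right one is methyl vinyl ether. Which bonds change, and between which atoms? C1-O2 breaks, so the vinyl group parts from its oxygen. C1 goes over to C6, where C1-C6 forms, and O2 goes over to C4, where O2-C4 forms. Between the two alkene carbons, C4-C6 drops to a single bond. How do the reacting atoms stand at the saddle point? C1, C6, C4 and O2 form a ring of four atoms there. And what is new in the product? C6 now bears four different groups: the vinyl group, the methyl group, a hydrogen and C4. C4 now bears three oxygens, one of them the methoxy oxygen O2, and you can count four single bonds around it.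

Both barriers are electronic energies in the gas phase, counted from the separated molecules, on geometries from B3LYP-D3(BJ)/def2-SVP. Between B3LYP/def2-SVP and B3LYP-D3(BJ)/def2-SVP this step's barrier moves by -6.2 kcal/mol: from 54.0 kcal/mol to 47.8 kcal/mol. Its class, 179 steps computed alike, has a median of -6.4 kcal/mol for that change, with eight of ten from -8.1 kcal/mol to -5.2 kcal/mol: this step lies inside that span. For a next step of this class computed alike: add the class's median to the barrier at B3LYP/def2-SVP and allow for 1.7 kcal/mol: in eight of ten or more of these steps the sum lay that near the barrier at B3LYP-D3(BJ)/def2-SVP. Two distances for this step: 6.2 kcal/mol between its barriers at B3LYP/def2-SVP and at B3LYP-D3(BJ)/def2-SVP as they stand, 0.2 kcal/mol once the median is added (47.6 kcal/mol): the latter is within the allowance. The 179 steps counted include this step.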